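How high is the barrier for this step? I turn to the drawing. `[Pd+:5](<-[P:1](C(C)(C)C)(C(C)(C)C)C(C)(C)C)(<-[OH:3][B-:6]1([c:2]2ccc(cc2)F)OCCO1)[c:4]1c(c(sc1C(C)C)C(=O)Nc1n[nH]nn1)OC(C)C>>[Pd:5]([c:2]1ccc(F)cc1)(<-[OH:3][B:6]1OCCO1)(<-[P:1](C(C)(C)C)(C(C)(C)C)C(C)(C)C)[c:4]1c(sc(C(Nc2n[nH]nn2)=O)c1OC(C)C)C(C)C`

The step is a transmetalation from boron to palladium. I note where my numbers come from. The structures and energies were taken from OrbMol v2, which is a neural network potential. I read the palladium first. Pd5 carries tri-tert-butylphosphine through P1. Pd5 also holds O3 and a thienyl ring through C4. That ring bears an isopropyl group, an isopropoxy group and an amide ending in a tetrazole. Now boron. B6 holds O3 and the two oxygens of a glycol ring. At the start C2 is bound to B6 and already reaches the fourth site on Pd5. The fluorophenyl ring is the group in transit. C2 leaves B6 for Pd5.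

The forecaster saw a cationic palladium centre holding an anionic boronate through O3, an internal ion pair, and judged that much of the organization was already paid for. No ligand had to leave, and the ring of Pd5, O3, B6 and C2 only had to tighten. It reasoned that the glycol oxygens would donate into the emptying orbital of B6 as that atom turned trigonal, which made the boron a good leaving partner. Against this it set the fluorine, which weakened the aryl nucleophile, the electron-rich thienyl group, which dulled the palladium, and the poor placing of an aryl opposite the strongly donating phosphine, and it settled on a real but modest barrier. It took the collapse of charge separation in the gas phase as a strong driving force, partly offset by the weak oxygen donor and crowding between the aryl groups. It placed the saddle point early to central, with the forming bond already near its final length and the breaking bond stretched only in part.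

Now the calculation. The potential was fitted to ωB97M-V with def2-TZVPD. I start with the energies. Barriers start from the starting form, as gas-phase electronic energy. I find a 3.2 kcal/mol barrier. One starting conformer underlies the barrier. I test the forecast. The guess of 10.0 kcal/mol for the barrier was 6.8 kcal/mol too high. The same profile gives a barrier of 14.2 kcal/mol for the way back. The end lies 11.0 kcal/mol below the start. On the end minus the start the forecaster offered -13.0 kcal/mol, which is 2.0 kcal/mol too low.

I look at the geometry next. Around Pd5, C2 faces P1 and O3 faces C4 at the top. The angle P1-Pd5-C2 is 171° at the top and 168° at the finish. The angle C2-Pd5-O3 reads 73° at the top, against 67° at the outset and 80° at the finish. I follow the carbon in transit. Pd5-C2 runs from 2.41 Å at the outset to 2.18 Å at the top and to 2.03 Å at the finish. On the forming bond at the saddle point the forecaster gave 2.14 Å, which is 0.04 Å too short. C2-B6 is 1.64 Å at the outset and 1.88 Å at the top. The forecast of 1.88 Å for the breaking bond at the saddle point met the computed value. At the outset the sum of the three oxygen-boron-oxygen angles at B6 is 326°, at the top 338°, at the finish 360°. Last, the two other ligands. Pd5-P1 is 2.38 Å at the outset, 2.44 Å at the top and 2.54 Å at the finish. Pd5-C4 moves from 1.99 Å at the outset to 1.99 Å at the top and to 2.00 Å at the finish. I keep to this one step. Just this step of the cycle was calculated.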